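`COC(=O)[C:1]1=[CH:3][C@:4](C)([C:9](C)=O)[CH:6]=[CH:2]1`

We start at the board with a five-membered carbon ring. C4 carries a methyl group and an acetyl group, the latter joined through its carbonyl carbon C9. Beside C4 stands C6, which holds one hydrogen, and the ester group sits on C1. The whole change reads `COC(=O)[C:1]1=[CH:3][C@:4](C)([C:9](C)=O)[CH:6]=[CH:2]1>>COC(=O)[C:1]1=[CH:2][C@@H:6]([C:9](C)=O)[C:4](C)=[CH:3]1`. Across the arrow, C9-C6 forms and C9-C4 breaks. Around the ring, C4-C3 rises to a double bond and C2-C1 rises to a double bond; C6-C2 drops to a single bond and C1-C3 drops to a single bond.

The step drawn here, read from left to right, is a [1,5]-sigmatropic shift of an acyl group around a cyclopentadiene ring.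

The forecaster reasoned that an acetyl group should move easily around this ring. It reasoned that the carbonyl carbon could accept electron density from the diene at the transition state. From the structures one would expect a barrier below that of an alkyl or hydrogen shift on the same ring. The forecaster expected the product to be the more stable isomer because its methyl group would sit on an unsaturated ring carbon of a more substituted diene. It reasoned that losing the quaternary center at C4 should help as well. The forecaster concluded that the step should run downhill.

Let us fix the convention: energies are given in electronic energy at ωB97M-V/def2-TZVP//B3LYP-D3(BJ)/def2-SVP in the gas phase and a barrier is counted from the reactant at its lowest located minimum, unless something else is named. The saddle point stands at a barrier of 28.7 kcal/mol above the reactant at its lowest located minimum, in electronic energy at ωB97M-V/def2-TZVP//B3LYP-D3(BJ)/def2-SVP in the gas phase. The blind forecast of 22.0 kcal/mol for the barrier in electronic energy above the reactant at its lowest located minimum at ωB97M-V/def2-TZVP//B3LYP-D3(BJ)/def2-SVP in the gas phase was 6.7 kcal/mol too low.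

What does the level of theory do to that climb? With the saddle point and the minima on both sides kept as optimised at B3LYP-D3(BJ)/def2-SVP, the barrier in electronic energy above the reactant at its lowest located minimum in the gas phase comes to 25.7 kcal/mol at B3LYP-D3(BJ)/def2-SVP, 25.7 kcal/mol at B3LYP/6-31G(d), 28.6 kcal/mol at ωB97X-D/6-311+G(d,p), 28.2 kcal/mol at ωB97X-D/def2-TZVP and 28.7 kcal/mol at ωB97M-V/def2-TZVP. We take the shifts one at a time. Set against B3LYP-D3(BJ)/def2-SVP, B3LYP/6-31G(d)//B3LYP-D3(BJ)/def2-SVP moves the barrier, counted from the reactant at its lowest located minimum, by 0.0 kcal/mol: the two values count as about the same; both barriers are in electronic energy in the gas phase. Next on the board, set against B3LYP-D3(BJ)/def2-SVP, ωB97X-D/6-311+G(d,p)//B3LYP-D3(BJ)/def2-SVP raises the barrier, counted from the reactant at its lowest located minimum, by 2.9 kcal/mol; both barriers are in electronic energy in the gas phase. And for the third of them, set against B3LYP-D3(BJ)/def2-SVP, ωB97X-D/def2-TZVP//B3LYP-D3(BJ)/def2-SVP raises the barrier, counted from the reactant at its lowest located minimum, by 2.5 kcal/mol; both barriers are in electronic energy in the gas phase.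

The continuum media come at the end of this list. The barrier, counted from the reactant at its lowest located minimum, falls by 2.1 kcal/mol on the way from the gas phase into a conductor-like polarizable continuum model of acetonitrile, at B3LYP-D3(BJ)/def2-SVP, in electronic energy. With the second model of that medium, the barrier, counted from the reactant at its lowest located minimum, falls by 2.3 kcal/mol on the way from the gas phase into the SMD (solvation model based on density) continuum model of acetonitrile, at B3LYP-D3(BJ)/def2-SVP, in electronic energy. Moving to the other medium, the barrier, counted from the reactant at its lowest located minimum, moves by 1.0 kcal/mol on the way from the gas phase into a conductor-like polarizable continuum model of toluene, at B3LYP-D3(BJ)/def2-SVP, in electronic energy: the two values count as about the same. Under its second model, the barrier, counted from the reactant at its lowest located minimum, moves by 0.9 kcal/mol on the way from the gas phase into the SMD (solvation model based on density) continuum model of toluene, at B3LYP-D3(BJ)/def2-SVP, in electronic energy: the two values count as about the same.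

Where does the step lead? We write down a -3.4 kcal/mol reaction energy between the minima at the two ends of the path, in electronic energy at B3LYP-D3(BJ)/def2-SVP in the gas phase. The path ends on a -2.2 kcal/mol reaction energy between the minima at the two ends of the path, in electronic energy at ωB97M-V/def2-TZVP//B3LYP-D3(BJ)/def2-SVP in the gas phase. The calculation adds a -2.1 kcal/mol reaction energy between the reactant and the product, each at its lowest located minimum, in electronic energy at ωB97M-V/def2-TZVP//B3LYP-D3(BJ)/def2-SVP in the gas phase. The blind forecast of -4.0 kcal/mol for the reaction energy in electronic energy between the reactant and the product, each at its lowest located minimum at ωB97M-V/def2-TZVP//B3LYP-D3(BJ)/def2-SVP in the gas phase was 1.9 kcal/mol too low, which counts as a hit.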